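I start where the forecaster started. It had the structures, the bonds that change, the level and the medium. It had no number of the calculation.

The step as drawn is `C[C@@H:7]1[O:1][C:8](=O)[CH2:3][CH:2]=[C:4]1c1ccc(Cl)cc1>>C/[CH:7]=[C:4](\c1ccc(Cl)cc1)[CH:2]=[CH2:3].O=[C:8]=[O:1]`.

The step drawn here, read from left to right, is a retro-hetero-Diels-Alder loss of carbon dioxide from a 3,6-dihydro-2-pyranone to a diene.

I read the left side atom by atom. The ring on the left has six atoms. O1 links C7 to the carbonyl carbon C8. C8 is joined to the methylene C3, and C3 is joined to C2. A double bond joins C2 to C4. C4 carries the chlorophenyl group and closes the ring to C7, which carries the methyl group. Two bonds break: C3-C8 and C7-O1. I commit to the rest from the right side of the drawing. C3-C2 rises to a double bond and C4-C7 rises to a double bond. C2-C4 drops to a single bond. O1-C8 gains double-bond character as carbon dioxide leaves.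

Now the forecaster's line of thought. The forecaster reasoned that stretching C7-O1 would put positive character on C7. It expected the allylic unit and the aryl ring to spread that character through C4, but was mistaken about the ring: C4 is the middle carbon of the allylic unit, so the charge can spread to C2 but not into the aryl group. It mistakenly thought C3 would get no such help as a plain methylene next to the ester carbonyl; in fact C3 is allylic too, with the aryl ring at the far end of the C2-C4 double bond. The forecaster concluded that C7-O1 should stretch further than C3-C8 at the transition state. The forecaster argued that the loss of carbon dioxide should be close to thermoneutral in electronic energy or mildly uphill, so the transition state should sit roughly midway between reactant and products. It thought the aryl group should help by stabilising the forming diene. The forecaster reasoned that two sigma bonds would still have to loosen at once, and that the ring would lose the conjugation of its ester oxygen. It expected those two costs to keep the barrier up.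

Now to the calculation. I need the ground rules before any energy. Barriers are counted from the reactant at its lowest located minimum; unless something else is named they are given in electronic energy, in the gas phase, at ωB97M-V/def2-TZVP//B3LYP-D3(BJ)/def2-SVP.

The medium is one thing to settle. Going from the gas phase to a conductor-like polarizable continuum model of acetonitrile at B3LYP-D3(BJ)/def2-SVP, in electronic energy, lowers the barrier, counted from the reactant at its lowest located minimum, by 2.4 kcal/mol. Going from the gas phase to a conductor-like polarizable continuum model of toluene at B3LYP-D3(BJ)/def2-SVP, in electronic energy, lowers the barrier, counted from the reactant at its lowest located minimum, by 1.2 kcal/mol.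

Then I set the methods side by side. The barrier in electronic energy above the reactant at its lowest located minimum in the gas phase, always with the saddle point and the minima on both sides as optimised at B3LYP-D3(BJ)/def2-SVP, comes to 37.2 kcal/mol at B3LYP-D3(BJ)/def2-SVP, 42.1 kcal/mol at PBE0-D3(BJ)/def2-SVP, 44.6 kcal/mol at ωB97X-D/def2-SVP, 41.6 kcal/mol at ωB97X-D/def2-TZVP and 42.6 kcal/mol at ωB97M-V/def2-TZVP. The blind forecast of 37.0 kcal/mol for the barrier in electronic energy above the reactant at its lowest located minimum at ωB97M-V/def2-TZVP//B3LYP-D3(BJ)/def2-SVP in the gas phase lies 5.6 kcal/mol under the calculated value.

With the height fixed, I go to the structure at the top. The calculation locates a transition state with a single imaginary frequency of 472i cm-1.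

Take the carbon-carbon bond. The path opens with C3-C8 measuring 1.52 Å at the reactant end of the path. The climb then brings C3-C8 measuring 1.76 Å at the transition state. The forecast of 2.05 Å for C3-C8 is 0.29 Å longer than the calculated value.

Now the carbon-oxygen bond. The path opens with C7-O1 measuring 1.44 Å at the reactant end of the path. The optimised transition state has C7-O1 measuring 2.21 Å at the transition state. For the carbon-oxygen distance, the forecast of 2.15 Å for C7-O1 is 0.06 Å shorter than the calculated value and counts as a hit.

The two breaking bonds share the motion over the top. Of the stretching of the two breaking bonds in the imaginary mode, C3-C8 makes up 66%. Of the stretching of the two breaking bonds in the imaginary mode, C7-O1 makes up 34%.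

Distances say where the atoms are. For the electrons I turn to bond orders. The charges are IAO charges and the bond orders are of Wiberg's kind, in the IAO basis, at B3LYP-D3(BJ)/def2-SVP. The bond order of C3-C8 at the transition state, 0.62, is larger than that of C7-O1, 0.26.

I go around the ring for the remaining bonds. The structure carries a bond order of 1.30 for C3-C2 at the transition state, a bond order of 1.39 for C4-C7 and a bond order of 1.51 for O1-C8. Beside them stands a bond order of 1.40 for C2-C4.

Is there any intermediate on the way? The path has a single stage.

How far have the breaking bonds come at the top? C3-C8 stands at 36% of its change in bond order at the transition state. C7-O1 stands at 72% of its change in bond order. The two breaking bonds have made 54% of their change in bond order on average. The blind forecast that the transition state would be central holds: this is a central transition state.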